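The case under discussion is drawn as `C[CH:6]=[O:4].C/[N:3]=[CH:2]\N>>C[N:3]1[CH:6](C)[O:4][CH:2]1N`. The class of this step gathers steps that start from two molecules, drawn from a public data set and recomputed alike, in each of which, as here, a carbon-nitrogen bond forms, a carbon-oxygen bond forms, a carbon-nitrogen double bond becomes a single bond and a carbon-oxygen double bond becomes a single bond. For the class it counts which bonds change and which of them share an atom, nothing else in the molecules; no member has more than 9 non-hydrogen atoms. The bonds to be made are N3-C6 and C2-O4. In the same step C6-O4 drops to a single bond and C2-N3 drops to a single bond. The carbonyl partner is acetaldehyde, `C[CH:6]=[O:4]`: its C6 carries a methyl group and a hydrogen, and its O4 is bonded to C6 alone. The other partner, `C/[N:3]=[CH:2]\N`, is an amidine: its C2 carries a hydrogen and an amino group, and its N3 carries a methyl group as well as the double bond to C2. The two partners meet across both double bonds, nitrogen to the carbonyl carbon and oxygen to the amidine carbon. What is new in the product, `C[CH:6]1[O:4][CH:2](N)[N:3]1C`, is a four-membered ring of N3, C6, O4 and C2, in which nitrogen and oxygen alternate with carbon. N3 is now a tertiary amine nitrogen, bonded to its methyl group, C6 and C2. O4 is an ether oxygen between C6 and C2. C6 bears the methyl group and a hydrogen as well as its two ring heteroatoms, and C2 bears the amino group and a hydrogen as well as the same two. Gas phase, electronic energies, barriers from the separated molecules; the geometries come from B3LYP-D3(BJ)/def2-SVP. +2.1 kcal/mol: by so much this step's barrier moves from B3LYP-D3(BJ)/def2-SVP, 25.0 kcal/mol, to ωB97M-V/def2-TZVP, 27.1 kcal/mol. For that change the class's median is +1.0 kcal/mol over 88 steps computed alike; eight of ten lie between -0.4 kcal/mol and +2.4 kcal/mol; this step lies inside that span. The class's median move, +1.0 kcal/mol, is smaller than the allowance, so it is the allowance that counts; the barrier at ωB97M-V/def2-TZVP of a next step computed alike is estimated by its barrier at B3LYP-D3(BJ)/def2-SVP with the class's median added, give or take 1.4 kcal/mol: of the steps counted, eight of ten or more bear that out. If nothing is added, this step's barrier at B3LYP-D3(BJ)/def2-SVP is 2.1 kcal/mol off the one at ωB97M-V/def2-TZVP; once the median is added the distance is 1.1 kcal/mol (the sum: 26.0 kcal/mol): within the allowance. This step is one of the 88 steps counted.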